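The bonds that have to be made and broken can be read from the labels on the drawn step: `C/[N:2]=[CH:9]/[N-:6][N+:7]#[C:3]c1cccc(F)c1>>C[n:2]1[cH:9][n:6][n:7][c:3]1-c1cccc(F)c1`. As drawn, from left to right, this step is a ring closure of an N-imidoyl nitrile imine to a 4H-1,2,4-triazole. The one new bond is N2-C3, and none of the drawn bonds breaks. The reactant is an open chain: N2 carries a methyl group and is double-bonded to C9, C9 carries one hydrogen and is singly bonded to N6, N6 is singly bonded to N7, and N7 is triple-bonded to C3. N6 bears the formal negative charge and N7 the formal positive one. C3 carries a phenyl ring with fluorine in the meta position. The product is a neutral five-membered ring of N2, C9, N6, N7 and C3. Written with localised bonds, C9-N2 drops to a single bond and N6-C9 rises to a double bond. C3-N7 is a triple bond in the reactant and a double bond in the product. In the product, N2 is bonded to the methyl carbon, C9 and C3, while C3 is bonded to N2, N7 and the phenyl ring. Every barrier here is an electronic energy at B3LYP-D3(BJ)/def2-SVP; every structure stays as optimised in the gas phase; a solvent model changes the energy alone; a barrier is counted from the reactant at its lowest located minimum. This step has a barrier of 5.9 kcal/mol in the gas phase and one of 6.2 kcal/mol in a conductor-like polarizable continuum model of acetonitrile: the change of medium shifts the barrier by +0.3 kcal/mol. Taking the 65 counted steps of the class together, the barrier shifts by a median of +0.9 kcal/mol, in eight of ten steps by +0.1 kcal/mol to +1.4 kcal/mol; this step is one of the counted; it lies within that span. With a further step of the class in view, the class's rule gives that step's barrier in the conductor-like model of acetonitrile as the one in the gas phase plus 0.9 kcal/mol, plus or minus 0.8 kcal/mol, the span's greatest distance from the median; the margin speaks of the shift alone and leaves open whether the continuum model is right; with 0.8 kcal/mol of margin on 0.9 kcal/mol, eight cases of ten share the sign of the shift, while its size runs from +0.1 kcal/mol to +1.4 kcal/mol: which way is settled, how far is not. For the step at hand, 5.9 kcal/mol plus 0.9 kcal/mol gives 6.8 kcal/mol, while the conductor-like model of acetonitrile gives 6.2 kcal/mol, so that 0.6 kcal/mol lies between the two, inside the margin; without the 0.9 kcal/mol of the rule the gap is 0.3 kcal/mol, the smaller of the two: here the 0.9 kcal/mol takes the estimate further off.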